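In the step `CCc1cc[c:9]([O:5][C:1](SC)=[S:7])cc1>>CCc1cc[c:9]([S:7][C:1](SC)=[O:5])cc1`, which bonds change between the labelled atoms, and what stands at those atoms?

The bond C9-S7 has to be made and the bond C9-O5 has to be broken. As drawn, from left to right, this step is a 1,3 shift of an aryl group from oxygen to sulfur in O-aryl thiono compounds. The reactant is a neutral molecule built on a six-membered aromatic ring with two substituents in para relation. One of them is an ethyl group. The other is attached at ring carbon C9, which has two aromatic ring carbons as neighbours and bears no hydrogen. O5 is a bridging oxygen with two single bonds, one to C9 and one to C1. C1 is a thiocarbonyl carbon: it bears O5, a double bond to S7 and a methylsulfanyl group, and it carries no hydrogen. S7 is a terminal sulfur, bonded to C1 alone and without formal charge. In the same step, C1-S7 drops to a single bond and O5-C1 rises to a double bond. In the product, S7 is the new bridge between ring carbon C9 and C1, and O5 is a terminal carbonyl oxygen on C1.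

One level throughout, B3LYP-D3(BJ)/def2-SVP, geometries and harmonic frequencies included; 298.15 K, an ideal gas at 1 atm; in this class one molecule passes through the saddle point; each barrier is taken from the reactant at its lowest located minimum. The Gibbs free energy of activation is the electronic barrier plus the changes in zero-point energy and thermal enthalpy, plus the entropy term, which is minus the temperature times the change in entropy. This step shows 41.0 kcal/mol as electronic barrier and 40.3 kcal/mol in free energy, hence a correction of -0.7 kcal/mol. In the 253 steps counted for this class the median correction is -1.1 kcal/mol, four in five from -1.8 kcal/mol to -0.4 kcal/mol; this step's correction lies inside that range. On a further step of the class take 1.1 kcal/mol off the electronic barrier and keep a margin of 0.7 kcal/mol: that held in at least four of five counted steps. Checked on this step itself: 39.9 kcal/mol from the rule, 40.3 kcal/mol from the calculation, a distance of 0.4 kcal/mol, inside the margin.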